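Question: for the ring closure `C/[N:8]=[C:2](C)/[C:4](C)=[CH:6]\N>>C[N:8]1[CH:6](N)[C:4](C)=[C:2]1C`, how high is the barrier at the level of the geometry, and how does the number move when other levels are applied to the same stationary points?

Answer. Start with the groups around the reacting atoms in the open-chain reactant `C/[N:8]=[C:2](C)/[C:4](C)=[CH:6]\N`. N8 is an imine nitrogen that carries a methyl group and is doubly bonded to C2. C2 bears a methyl group and is singly bonded to C4. C4 bears a methyl group as well and is doubly bonded to C6. C6 carries one hydrogen and an amino group. The four atoms N8, C2, C4 and C6 make up a chain with two double bonds separated by a single bond, and N8 and C6 are its two ends.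

In the product `C[N:8]1[CH:6](N)[C:4](C)=[C:2]1C` these ends are joined. C6-N8 forms. C4-C6 drops to a single bond, C2-C4 rises to a double bond, and C2-N8 drops to a single bond. N8 is now an amine nitrogen with three single bonds, and C6 is a saturated carbon that holds both nitrogens. At the saddle point the reacting atoms form a ring of four atoms.

Three things are open. How high is the climb to this saddle point? Where does the product lie against the reactant? How does each answer change with the level? A convention comes before any energy: what follows is electronic energy at B3LYP-D3(BJ)/def2-SVP in the gas phase wherever nothing else is named, with each barrier counted from the minimum at the reactant end of the path.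

For the climb at the level of the geometry, the calculation gives a barrier of 48.7 kcal/mol in electronic energy above the minimum at the reactant end of the path at B3LYP-D3(BJ)/def2-SVP in the gas phase. For the product end it gives a reaction energy of 23.8 kcal/mol in electronic energy between the minima at the two ends of the path at B3LYP-D3(BJ)/def2-SVP in the gas phase.

Next comes the same functional with its dispersion term left out. The calculation then gives a barrier of 48.7 kcal/mol in electronic energy above the minimum at the reactant end of the path at B3LYP/def2-SVP//B3LYP-D3(BJ)/def2-SVP in the gas phase. As for the term itself, at B3LYP-D3(BJ)/def2-SVP, in electronic energy, the D3(BJ) dispersion term moves the barrier, counted from the minimum at the reactant end of the path, by 0.1 kcal/mol, which counts as about the same. The product end comes out with a reaction energy of 23.2 kcal/mol in electronic energy between the minima at the two ends of the path at B3LYP/def2-SVP//B3LYP-D3(BJ)/def2-SVP in the gas phase.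

The second functional brings another basis set with it. Here the calculation gives a barrier of 50.5 kcal/mol in electronic energy above the minimum at the reactant end of the path at M06-2X/def2-TZVP//B3LYP-D3(BJ)/def2-SVP in the gas phase. Against the starting level, going from B3LYP-D3(BJ)/def2-SVP to M06-2X/def2-TZVP//B3LYP-D3(BJ)/def2-SVP, in electronic energy in the gas phase, raises the barrier, counted from the minimum at the reactant end of the path, by 1.8 kcal/mol. For the product end the calculation gives a reaction energy of 19.6 kcal/mol in electronic energy between the minima at the two ends of the path at M06-2X/def2-TZVP//B3LYP-D3(BJ)/def2-SVP in the gas phase.

The third functional is taken in that same basis set. For the product end the calculation gives a reaction energy of 18.7 kcal/mol in electronic energy between the minima at the two ends of the path at ωB97M-V/def2-TZVP//B3LYP-D3(BJ)/def2-SVP in the gas phase. For the climb it gives a barrier of 48.6 kcal/mol in electronic energy above the minimum at the reactant end of the path at ωB97M-V/def2-TZVP//B3LYP-D3(BJ)/def2-SVP in the gas phase. Against the starting level, going from B3LYP-D3(BJ)/def2-SVP to ωB97M-V/def2-TZVP//B3LYP-D3(BJ)/def2-SVP, in electronic energy in the gas phase, moves the barrier, counted from the minimum at the reactant end of the path, by 0.1 kcal/mol, which counts as about the same.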